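Three bonds have to change in `C[S@@:7]([CH2:5][CH3:2])=[N:4]S(=O)(=O)c1cccc(F)c1>>[CH2:2]=[CH2:5].C[S:7][NH:4]S(=O)(=O)c1cccc(F)c1`: H2-N4 forms, H2-C2 breaks and C5-S7 breaks. Take the left side atom by atom. S7 carries a methyl group and the two-carbon chain through C5, and it is double-bonded to N4, which in turn carries the sulfonyl group with its fluorinated benzene ring. H2 sits on C2, the end carbon of that chain. On the right side, the former H2 is on N4, S7 keeps its methyl group and its link to N4, which drops to a single bond, and C2-C5 rises to a double bond. The two carbons leave as a molecule of their own.

The step drawn here, read from left to right, is a syn elimination of a sulfilimine over five centres, the nitrogen taking the beta hydrogen, giving an alkene and a sulfenamide.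

A synthetic chemist has three plain questions here. How high is the barrier on the way from the left side to the right? What does the overall change cost or release? And how far does each of those numbers differ from one level of theory to another?

The saddle point and the minima on both sides were optimised at B3LYP-D3(BJ)/def2-SVP in the gas phase; each further level below is a single point on those geometries. What follows is electronic energy at B3LYP-D3(BJ)/def2-SVP in the gas phase wherever nothing else is named, with each barrier counted from the reactant at its lowest located minimum. For the passage of H2 from C2 to N4, the calculation gives a barrier of 23.1 kcal/mol in electronic energy above the reactant at its lowest located minimum at B3LYP-D3(BJ)/def2-SVP in the gas phase. The whole change, from the sulfilimine to the alkene and the sulfenamide, comes out as a 1.0 kcal/mol reaction energy in electronic energy between the separate, relaxed molecules of the two sides at B3LYP-D3(BJ)/def2-SVP in the gas phase.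

Next comes a change of basis set, with the functional kept. A single point there gives a barrier of 29.1 kcal/mol in electronic energy above the reactant at its lowest located minimum at B3LYP-D3(BJ)/def2-TZVP//B3LYP-D3(BJ)/def2-SVP in the gas phase. The overall change comes out as a 6.1 kcal/mol reaction energy in electronic energy between the separate, relaxed molecules of the two sides at B3LYP-D3(BJ)/def2-TZVP//B3LYP-D3(BJ)/def2-SVP in the gas phase. In electronic energy in the gas phase, the change from B3LYP-D3(BJ)/def2-SVP to B3LYP-D3(BJ)/def2-TZVP//B3LYP-D3(BJ)/def2-SVP raises the barrier, counted from the reactant at its lowest located minimum, by 6.0 kcal/mol.

The third level changes the functional and keeps that basis set. The single point with it comes to a barrier of 33.9 kcal/mol in electronic energy above the reactant at its lowest located minimum at M06-2X/def2-TZVP//B3LYP-D3(BJ)/def2-SVP in the gas phase. For the overall change there is a 6.0 kcal/mol reaction energy in electronic energy between the separate, relaxed molecules of the two sides at M06-2X/def2-TZVP//B3LYP-D3(BJ)/def2-SVP in the gas phase. In electronic energy in the gas phase, the change from B3LYP-D3(BJ)/def2-SVP to M06-2X/def2-TZVP//B3LYP-D3(BJ)/def2-SVP raises the barrier, counted from the reactant at its lowest located minimum, by 10.8 kcal/mol.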